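What is the barrier of the step `C[C:4]#[N+:3][S-:5].C[C:8](C)=[N:9]C1CC1>>C[C:4]1=[N:3][S:5][N:9](C2CC2)[C:8]1(C)C`, given that one saddle point can be quoted as several numbers? Two bonds have to be made, C4-C8 and S5-N9, and the drawing shows none broken outright. C8-N9 drops to a single bond, and C4-N3 goes from a triple to a double bond. The product `C[C:4]1=[N:3][S:5][N:9](C2CC2)[C:8]1(C)C` carries a five-membered ring. The formal charges on N3 and S5 are gone in the product, the cyclopropyl group stays on N9, and the two methyl groups stay on C8.

The step drawn here, read from left to right, is a 1,3-dipolar cycloaddition of a nitrile sulfide to an imine. This way round is one of two ways in which these two partners could add; calculation alone does not settle which way such partners take in an experiment.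

How high does the saddle point stand above the separated molecules? How far does that number move with the kind of energy, and how far with the level?

To fix the reference, the level is ωB97M-V/def2-TZVP//B3LYP-D3(BJ)/def2-SVP in the gas phase, the energies are given in electronic energy and a barrier is counted from the separated molecules, unless something else is named. Starting from the bare electronic energy, the step has a barrier that comes to 21.1 kcal/mol in electronic energy above the separated molecules at ωB97M-V/def2-TZVP//B3LYP-D3(BJ)/def2-SVP in the gas phase. Zero-point energy is the next term, and with it the step has a barrier that comes to 22.2 kcal/mol in electronic energy with zero-point energy above the separated molecules at ωB97M-V/def2-TZVP//B3LYP-D3(BJ)/def2-SVP in the gas phase. Enthalpy comes next, where the calculation places a barrier that comes to 21.5 kcal/mol in enthalpy above the separated molecules at ωB97M-V/def2-TZVP//B3LYP-D3(BJ)/def2-SVP in the gas phase. At B3LYP-D3(BJ)/def2-SVP in the gas phase, enthalpy in place of electronic energy moves the barrier, counted from the separated molecules, by 0.4 kcal/mol: the two values count as about the same. Free energy follows, with a barrier that comes to 34.9 kcal/mol in free energy (harmonic, 1 atm) above the separated molecules at ωB97M-V/def2-TZVP//B3LYP-D3(BJ)/def2-SVP in the gas phase. At B3LYP-D3(BJ)/def2-SVP in the gas phase, free energy (harmonic, 1 atm) in place of electronic energy raises the barrier, counted from the separated molecules, by 13.8 kcal/mol.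

The treatment of low modes after Grimme places each vibration's entropy between that of a harmonic oscillator and that of a free rotor, closer to the rotor the softer the vibration, while zero-point energy and enthalpy stay harmonic. Treated this way, the step has a barrier that comes to 35.1 kcal/mol in free energy (low modes after Grimme, 1 atm) above the separated molecules at ωB97M-V/def2-TZVP//B3LYP-D3(BJ)/def2-SVP in the gas phase. A change of standard state brings a barrier that comes to 33.0 kcal/mol in free energy (harmonic, 1 M) above the separated molecules at ωB97M-V/def2-TZVP//B3LYP-D3(BJ)/def2-SVP in the gas phase. With the low modes treated after Grimme as well, the step shows a barrier that comes to 33.2 kcal/mol in free energy (low modes after Grimme, 1 M) above the separated molecules at ωB97M-V/def2-TZVP//B3LYP-D3(BJ)/def2-SVP in the gas phase.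

Now the same geometries go to other levels. The barrier in electronic energy above the separated molecules in the gas phase, always with the saddle point and the minima on both sides as optimised at B3LYP-D3(BJ)/def2-SVP, comes to 15.2 kcal/mol at B3LYP-D3(BJ)/def2-SVP, 16.1 kcal/mol at B3LYP-D3(BJ)/6-31G(d), 14.9 kcal/mol at PBE0-D3(BJ)/def2-SVP, 20.1 kcal/mol at ωB97X-D/def2-SVP and 21.1 kcal/mol at ωB97M-V/def2-TZVP. Each of these levels can also stand against the level that made the geometries. In electronic energy in the gas phase, the change from B3LYP-D3(BJ)/def2-SVP to B3LYP-D3(BJ)/6-31G(d)//B3LYP-D3(BJ)/def2-SVP moves the barrier, counted from the separated molecules, by 0.9 kcal/mol: the two values count as about the same. Next, in electronic energy in the gas phase, the change from B3LYP-D3(BJ)/def2-SVP to PBE0-D3(BJ)/def2-SVP//B3LYP-D3(BJ)/def2-SVP moves the barrier, counted from the separated molecules, by 0.3 kcal/mol: the two values count as about the same. Then, in electronic energy in the gas phase, the change from B3LYP-D3(BJ)/def2-SVP to ωB97X-D/def2-SVP//B3LYP-D3(BJ)/def2-SVP raises the barrier, counted from the separated molecules, by 4.9 kcal/mol.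

Where does the step lead? The path has a reaction energy of -18.3 kcal/mol in electronic energy between the minima at the two ends of the path at B3LYP-D3(BJ)/def2-SVP in the gas phase. The step has a reaction energy of -28.9 kcal/mol in electronic energy between the minima at the two ends of the path at ωB97M-V/def2-TZVP//B3LYP-D3(BJ)/def2-SVP in the gas phase.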